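`CC/[N:6]=[C:4](\COC(C)=O)[N:5](C)[C:7](C)=O`

C7-N6 has to be made and C7-N5 has to be broken in this reaction: `CC/[N:6]=[C:4](\COC(C)=O)[N:5](C)[C:7](C)=O>>CC[N:6](/[C:4](COC(C)=O)=[N:5]/C)[C:7](C)=O`. The step drawn here, read from left to right, is a 1,3-shift of an acyl group between the two nitrogens of an amidine. The reactant is an open-chain molecule, and so is the product. The amidine carbon, C4, is bonded to both nitrogens, N5 and N6, and also carries a methylene group. The oxygen on that methylene group bears an acetyl group, which makes this side arm an acetate ester. N6 is the imine nitrogen of the reactant: it is double-bonded to C4 and bears an ethyl group. N5 is singly bonded to C4 and bears a methyl group and a second acetyl group, whose carbonyl carbon is C7. C7 keeps its own methyl group and its carbonyl oxygen throughout the step as drawn. The molecule therefore holds two acetyl groups. The one on N5 moves, and the one on the ester oxygen stays where it is. None of the bonds in the ester arm is among those that change. The four reacting atoms are C4, N5, N6 and C7. C7-N5 breaks and C7-N6 forms, which hands the acyl carbon from one nitrogen to the other, while C4 remains bonded to both nitrogens. N5-C4 rises to a double bond, and C4-N6 drops to a single bond. What is new in the product is an amide nitrogen, N6, bearing the ethyl and acetyl groups, and an imine nitrogen, N5, bearing the methyl group alone. Counted from the reactant at its lowest located minimum: electronic energies, gas phase, geometries from B3LYP-D3(BJ)/def2-SVP throughout. This step's barrier reads 31.4 kcal/mol at B3LYP-D3(BJ)/def2-SVP and 34.2 kcal/mol at ωB97M-V/def2-TZVP, a move by +2.8 kcal/mol. Over 49 steps of the class, computed alike, that change has a median of +1.4 kcal/mol; its middle eight tenths run from +0.8 kcal/mol to +2.0 kcal/mol: this step lies over the upper end of that span. The barrier at B3LYP-D3(BJ)/def2-SVP with the class's median added came within 0.6 kcal/mol of the barrier at ωB97M-V/def2-TZVP in eight of ten or more of these steps: allow for as much on a next step of the class. This step's own sum, 32.8 kcal/mol, misses its barrier at ωB97M-V/def2-TZVP by 1.4 kcal/mol: more than the allowance; with nothing added the two barriers lie 2.8 kcal/mol apart; this step is one of the 49 steps counted.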